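What does the drawing hold? The step reads `C[C:7]1=[C:5](Cl)[CH2:8][O:9][S@:3](=O)[CH2:1]1>>C[C:7]([C:5](Cl)=[CH2:8])=[CH2:1].O=[S:3]=[O:9]`. The ring of six atoms runs C7, C5, C8, O9, S3, C1. C7 carries a methyl group and C5 a chlorine, and these two atoms share the ring double bond. C8 and C1 are methylene groups: C8 is bonded to O9, C1 to S3, and S3 carries one further oxygen outside the ring. Two bonds break, C1-S3 and C8-O9. In the same step C1-C7 and C5-C8 each rise to a double bond, O9-S3 rises to a double bond, and C7-C5 drops to a single bond.

As drawn, from left to right, this step is a retro-hetero-Diels-Alder loss of sulfur dioxide from a sultine to a diene.

What could one say from the structures alone? The forecaster judged this ring fragile. It reasoned that the carbon-oxygen bond in the ring should be weak because sulfur would gain a strong second double bond to oxygen on release. It expected the carbon-sulfur bond to be soft as well. It concluded that this fragility should ease the loss of sulfur dioxide. The forecaster reasoned that breaking two single bonds to make one carbon-carbon pi bond and one strong sulfur-oxygen pi bond should leave the fragments above the ring in electronic energy.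

How high is the barrier, then? Any answer needs a convention: energies are given in electronic energy at ωB97M-V/def2-TZVP//B3LYP-D3(BJ)/def2-SVP in the gas phase and a barrier is counted from the reactant at its lowest located minimum, unless something else is named. The path computed for this step runs through the exo saddle point, though the endo one is lower in energy. The calculation places the saddle point at a 27.9 kcal/mol barrier above the reactant at its lowest located minimum, in electronic energy at ωB97M-V/def2-TZVP//B3LYP-D3(BJ)/def2-SVP in the gas phase. The blind forecast of 21.0 kcal/mol for the barrier in electronic energy above the reactant at its lowest located minimum at ωB97M-V/def2-TZVP//B3LYP-D3(BJ)/def2-SVP in the gas phase turned out 6.9 kcal/mol too low.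

What happens to that figure once the nuclei vibrate? The first correction brings a 25.8 kcal/mol barrier above the reactant at its lowest located minimum, in electronic energy with zero-point energy at ωB97M-V/def2-TZVP//B3LYP-D3(BJ)/def2-SVP in the gas phase. Thermal motion enters next, and the calculation arrives at a 26.0 kcal/mol barrier above the reactant at its lowest located minimum, in enthalpy at ωB97M-V/def2-TZVP//B3LYP-D3(BJ)/def2-SVP in the gas phase. Does a free energy tell another story? It comes out as a 25.6 kcal/mol barrier above the reactant at its lowest located minimum, in free energy (harmonic, 1 atm) at ωB97M-V/def2-TZVP//B3LYP-D3(BJ)/def2-SVP in the gas phase.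

The soft vibrations still need a check. The treatment of low modes after Grimme gives each vibration an entropy between that of a harmonic oscillator and that of a free rotor, closer to the rotor the softer the vibration, while zero-point energy and enthalpy stay harmonic. That treatment leaves a 25.5 kcal/mol barrier above the reactant at its lowest located minimum, in free energy (low modes after Grimme, 1 atm) at ωB97M-V/def2-TZVP//B3LYP-D3(BJ)/def2-SVP in the gas phase. The standard state remains to be checked: the harmonic route then shows a 25.6 kcal/mol barrier above the reactant at its lowest located minimum, in free energy (harmonic, 1 M) at ωB97M-V/def2-TZVP//B3LYP-D3(BJ)/def2-SVP in the gas phase, and the other route shows a 25.5 kcal/mol barrier above the reactant at its lowest located minimum, in free energy (low modes after Grimme, 1 M) at ωB97M-V/def2-TZVP//B3LYP-D3(BJ)/def2-SVP in the gas phase.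

Where does the step lead? The path ends at a 6.7 kcal/mol reaction energy between the minima at the two ends of the path, in electronic energy at ωB97M-V/def2-TZVP//B3LYP-D3(BJ)/def2-SVP in the gas phase. The same two minima show a 9.7 kcal/mol reaction energy between the minima at the two ends of the path, in electronic energy at B3LYP-D3(BJ)/def2-SVP in the gas phase. The separated products stand at a 10.0 kcal/mol reaction energy between the separate, relaxed molecules of the two sides, in electronic energy at ωB97M-V/def2-TZVP//B3LYP-D3(BJ)/def2-SVP in the gas phase. The blind forecast of 6.0 kcal/mol for the reaction energy in electronic energy between the separate, relaxed molecules of the two sides at ωB97M-V/def2-TZVP//B3LYP-D3(BJ)/def2-SVP in the gas phase turned out 4.0 kcal/mol too low.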